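You ask: when someone quotes the barrier of this step, which number do they mean? Let us take it slowly, and look first at what sits on the reacting atoms in the drawing: `O=C1CC[N+:4](=[CH2:1])[N-:9]1.CC[C:7](C)=[CH2:6]>>CC[C@@:7]1(C)[N:9]2C(=O)CC[N:4]2[CH2:1][CH2:6]1`. On the left, C1 is a methylene end doubly bonded to the positively charged N4, and N9 carries the negative charge. N9 stands next to the carbonyl carbon, in a five-membered ring that also holds N4. In the alkene, C6 is a terminal methylene, while C7 bears a methyl group and an ethyl group. On the right, C1-C6 and N9-C7 are new bonds, and C1-N4 and C6-C7 have each dropped to a single bond.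

The step drawn here, read from left to right, is a 1,3-dipolar cycloaddition of an azomethine imine to an alkene.

The forecaster reasoned that forming a bond at a quaternary carbon would cost something and that the dipole would give up the stabilisation it draws from its carbonyl group. It expected a barrier above that of a parent azomethine imine with ethylene. For the energy of the whole step, the forecaster reasoned that two sigma bonds would replace one carbon-carbon pi bond and the delocalised dipole, but that the stabilised dipole and the new bicyclic system would temper the gain.

Here the level is ωB97M-V/def2-TZVP//B3LYP-D3(BJ)/def2-SVP in the gas phase, energies are told in electronic energy and a barrier is measured from the separated molecules, save where something else is named. The calculation gives a barrier of 8.8 kcal/mol above the separated molecules, in electronic energy at ωB97M-V/def2-TZVP//B3LYP-D3(BJ)/def2-SVP in the gas phase. The blind forecast of 17.0 kcal/mol for the barrier in electronic energy above the separated molecules at ωB97M-V/def2-TZVP//B3LYP-D3(BJ)/def2-SVP in the gas phase came out 8.2 kcal/mol too high.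

That is one number among several for the same saddle point. The zero-point correction brings a barrier of 10.3 kcal/mol above the separated molecules, in electronic energy with zero-point energy at ωB97M-V/def2-TZVP//B3LYP-D3(BJ)/def2-SVP in the gas phase. Enthalpy comes next, with a barrier of 9.7 kcal/mol above the separated molecules, in enthalpy at ωB97M-V/def2-TZVP//B3LYP-D3(BJ)/def2-SVP in the gas phase. Free energy then brings a barrier of 23.8 kcal/mol above the separated molecules, in free energy (harmonic, 1 atm) at ωB97M-V/def2-TZVP//B3LYP-D3(BJ)/def2-SVP in the gas phase.

The treatment of low modes after Grimme gives each vibration an entropy between that of a harmonic oscillator and that of a free rotor, closer to the rotor the softer the vibration, while zero-point energy and enthalpy stay harmonic. This treatment brings a barrier of 23.9 kcal/mol above the separated molecules, in free energy (low modes after Grimme, 1 atm) at ωB97M-V/def2-TZVP//B3LYP-D3(BJ)/def2-SVP in the gas phase. The last choice is the standard state, which brings a barrier of 21.9 kcal/mol above the separated molecules, in free energy (harmonic, 1 M) at ωB97M-V/def2-TZVP//B3LYP-D3(BJ)/def2-SVP in the gas phase. Its partner is a barrier of 22.0 kcal/mol above the separated molecules, in free energy (low modes after Grimme, 1 M) at ωB97M-V/def2-TZVP//B3LYP-D3(BJ)/def2-SVP in the gas phase.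

Now keep the geometries and change the method that supplies the energy. Keeping the structures of the saddle point and of the minima on both sides as B3LYP-D3(BJ)/def2-SVP gave them, the barrier in electronic energy above the separated molecules in the gas phase is 3.1 kcal/mol at B3LYP-D3(BJ)/def2-SVP, 6.9 kcal/mol at M06-2X/6-311+G(d,p), 6.5 kcal/mol at PBE0-D3(BJ)/def2-TZVP, 9.8 kcal/mol at ωB97X-D/def2-TZVP and 8.8 kcal/mol at ωB97M-V/def2-TZVP. Each of these can also be read as a step away from the method that gave the geometries. To begin with, in electronic energy in the gas phase, the change from B3LYP-D3(BJ)/def2-SVP to M06-2X/6-311+G(d,p)//B3LYP-D3(BJ)/def2-SVP raises the barrier, counted from the separated molecules, by 3.8 kcal/mol. Next, in electronic energy in the gas phase, the change from B3LYP-D3(BJ)/def2-SVP to PBE0-D3(BJ)/def2-TZVP//B3LYP-D3(BJ)/def2-SVP raises the barrier, counted from the separated molecules, by 3.4 kcal/mol. Finally, in electronic energy in the gas phase, the change from B3LYP-D3(BJ)/def2-SVP to ωB97X-D/def2-TZVP//B3LYP-D3(BJ)/def2-SVP raises the barrier, counted from the separated molecules, by 6.7 kcal/mol.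

Last, look at where the step leads. The path shows a reaction energy of -35.0 kcal/mol between the minima at the two ends of the path, in electronic energy at B3LYP-D3(BJ)/def2-SVP in the gas phase. It also shows a reaction energy of -39.0 kcal/mol between the minima at the two ends of the path, in electronic energy at ωB97M-V/def2-TZVP//B3LYP-D3(BJ)/def2-SVP in the gas phase. The step has a reaction energy of -47.0 kcal/mol between the separate, relaxed molecules of the two sides, in electronic energy at ωB97M-V/def2-TZVP//B3LYP-D3(BJ)/def2-SVP in the gas phase. The blind forecast of -35.0 kcal/mol for the reaction energy in electronic energy between the separate, relaxed molecules of the two sides at ωB97M-V/def2-TZVP//B3LYP-D3(BJ)/def2-SVP in the gas phase came out 12.0 kcal/mol too high.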